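Start with what the drawing gives. In `C[N-:6][N+:4]#[C:5]c1ccccc1F` a phenyl ring carrying one fluorine sits on C5, and a methyl group sits on N6. The fluorine stands on the ring carbon next to the one bonded to C5. N4 lies between C5 and N6 and is drawn with a plus sign, N6 with a minus sign, and C5 is triply bonded to N4. In `COC(=O)[C:8]#[N:7]` the reacting carbon, C8, carries a methyl ester group and is triply bonded to N7, which has nothing else on it. C5 and N6 are the two ends of the first partner, C8 and N7 the two ends of the cyano group.

With its labels, the reaction is `C[N-:6][N+:4]#[C:5]c1ccccc1F.COC(=O)[C:8]#[N:7]>>COC(=O)[c:8]1[n:6](C)[n:4][c:5](-c2ccccc2F)[n:7]1`. The step drawn here, read from left to right, is a 1,3-dipolar cycloaddition of a nitrile imine to a cyano group.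

Two bonds form: C5-N7 and N6-C8. The drawn product holds a five-membered ring of three nitrogens and two carbons, and the triple bonds of both partners are gone from the drawing. The ester on C8 and the methyl group on N6 end up on neighbouring ring atoms, and the fluorinated phenyl ring stays on C5, between N4 and N7.

Unless something else is named, barriers are counted from the complex of the two partners and given in electronic energy, in the gas phase, at B3LYP-D3(BJ)/def2-SVP, and by bond order is meant the Wiberg bond order in the IAO basis.

Take the gap between C5 and N7 and the gap between N6 and C8. Once 24% of the stretch of the path in which the bonds change lies behind, the electronic energy at B3LYP-D3(BJ)/def2-SVP in the gas phase has come to 8.0 kcal/mol above the complex of the two partners; C5-N7 measures 2.28 Å (bond order 0.18), N6-C8 measures 2.34 Å (0.16).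

Where on the path does the transition state lie? 33% of the stretch of the path in which the bonds change lies before the transition state.

And how does it rate by the bond changes themselves? Judged by how far the bond changes have come at the transition state, 19% on average (under 40% early, over 60% late), the transition state is early; the per cent of the stretch says where it lies on the way, which is another measure.

The calculation gives this step a barrier that comes to 8.6 kcal/mol above the complex of the two partners, in electronic energy at B3LYP-D3(BJ)/def2-SVP in the gas phase. Beside that figure stands a barrier that comes to 9.4 kcal/mol above the complex of the two partners, in electronic energy at ωB97M-V/def2-TZVP//B3LYP-D3(BJ)/def2-SVP in the gas phase.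

Do C5-N7 and N6-C8 change one after the other, or as a pair? Along the path C5-N7 and N6-C8 change together.

Is either of the two new bonds in front at the transition state? C5-N7 and N6-C8 are about equally far along at the transition state.

And where along the stretch does each new bond pass the midpoint of its change? C5-N7 reaches half of its change at 60% of the stretch of the path in which the bonds change, and N6-C8 reaches half of its change at 61% of that stretch.

The path has a single stage.

Turn back to C5-N7 and N6-C8, the two new bonds of the ring. Once 97% of the stretch of the path in which the bonds change lies behind, the electronic energy at B3LYP-D3(BJ)/def2-SVP in the gas phase has come to 57.6 kcal/mol below the complex of the two partners; C5-N7 measures 1.44 Å (bond order 1.20), N6-C8 measures 1.41 Å (1.20).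

From the point at 97% of that stretch the energy has 23.7 kcal/mol yet to fall to the minimum at the product end of the path. The step has a reaction energy that comes to -81.3 kcal/mol between the minima at the two ends of the path, in electronic energy at B3LYP-D3(BJ)/def2-SVP in the gas phase.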